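Question: what separates the two sides of `C[N@+:8](c1cccc([N+](=O)[O-])c1)([CH2:6][C:7]#[CH:9])[O-:3]>>C[N:8](c1cccc([N+](=O)[O-])c1)[O:3][CH:9]=[C:7]=[CH2:6]`?

C9-O3 has to be made and C6-N8 has to be broken. As drawn, from left to right, this step is a [2,3] shift of propargylamine N-oxides to O-allenyl hydroxylamines.

The molecule on the left is a tertiary amine N-oxide: N8 carries a formal plus charge and O3, bonded to it, a formal minus charge. N8 also bears a methyl group, a meta-nitrophenyl ring and a propargyl group, and it is drawn as a stereocentre with four different groups. The propargyl group is a chain of three carbons: C6 is the methylene carbon attached to N8, C7 is the inner alkyne carbon, and C9 is the terminal alkyne carbon with one hydrogen. The molecule on the right has no formal charge on N8 or on O3. O3 stands between N8 and C9, and N8 has three groups and no stereo mark. The new bond C9-O3 joins the oxygen to the end of the chain opposite the one that was attached to N8. C6 becomes a terminal methylene carbon. C7-C6, drawn single on the left, rises to a double bond. C9-C7, drawn triple on the left, is drawn double on the right. C7 is the central carbon of an allene unit, with C9 and C6 at its two ends.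

A single level serves throughout, B3LYP-D3(BJ)/def2-SVP in the gas phase, for geometries and harmonic frequencies too; in this class one molecule becomes another; each reaction energy is the difference between the reactant and the product, each at its lowest located minimum: what the product side has, less what the reactant side has; each species counts as an ideal gas at 1 atm, 298.15 K; what is called the entropy term is minus the temperature times the change of entropy: plus where entropy is lost, minus where it is gained. This step's reaction energy: -26.6 kcal/mol in electronic energy, -28.3 kcal/mol in free energy; the correction is -1.7 kcal/mol. The entropy term alone comes to -1.6 kcal/mol: as many molecules leave as entered, and what changes is mostly vibration; zero-point energy and thermal enthalpy make up the other -0.1 kcal/mol of the correction. Leaving the class aside and counting all 17,607 computed steps in which one molecule becomes another, none larger than 26 non-hydrogen atoms, the corrections have +0.1 kcal/mol as their median, and four in five of them lie from -1.6 kcal/mol to +3.1 kcal/mol; where no class is known, the rule by the count of molecules adds nothing to the electronic reaction energy; keep a margin of 3.0 kcal/mol. In this class by itself 36 steps are counted: a median correction of -1.8 kcal/mol, with four in five from -2.7 kcal/mol to -1.6 kcal/mol; this step's own correction lies inside that range. For a further step of the class: take 1.8 kcal/mol off its electronic reaction energy to obtain the one in free energy; margin 0.9 kcal/mol (how far that range reaches from its median: at least four in five of the counted steps stay within that margin); it is the correction's spread that the margin measures: how accurate the reaction energy is at this level is another matter. On this step the rule by the count of molecules adds nothing: -26.6 kcal/mol against -28.3 kcal/mol computed, 1.7 kcal/mol apart, inside the count's margin of 3.0 kcal/mol. By the class's rule the estimate is -26.6 kcal/mol less 1.8 kcal/mol, or -28.4 kcal/mol: a gap of 0.1 kcal/mol to the computed -28.3 kcal/mol, inside that rule's margin of 0.9 kcal/mol; on this step the class's rule is the closer of the two. With the geometries unchanged, a better level, ωB97M-V/def2-TZVP, gives this step an electronic reaction energy of -19.0 kcal/mol.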